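In the drawn reaction `O=[S@:5](C1CC1)[O:7][CH2:4][CH:1]=[CH2:6]>>O=[S:5](C1CC1)([CH2:6][CH:1]=[CH2:4])=[O:7]`, the sulfur S5 bears a cyclopropyl ring and a doubly bonded oxygen, and O7 links it to the allyl chain at the methylene carbon C4. As drawn, from left to right, this step is a [2,3] rearrangement of an allyl sulfinate to an allyl sulfone. The reactant is an allyl sulfinate in which S5 is drawn as a stereocentre and is singly bonded to O7. C1 is the middle carbon of the allyl chain and carries one hydrogen, and C6 is the methylene end of its double bond. The product is an allyl sulfone, with two doubly bonded oxygens on S5 and no stereocentre drawn there. The new bond is C6-S5, which ties the chain to sulfur through its former alkene end. C4-O7 is gone, and O7 rises to a double bond with S5 as O7-S5. Within the chain, C6-C1 drops to a single bond and C1-C4 rises to a double bond, with C4 as the methylene end of the new alkene. The comparison is of electronic energies in the gas phase; by reaction energy is meant the difference between the reactant and the product, each at its lowest located minimum; the two levels differ in how the energy is computed, not in the structures: the geometries are those of B3LYP-D3(BJ)/def2-SVP. The reaction energy of this step is 1.7 kcal/mol at B3LYP-D3(BJ)/def2-SVP, -12.8 kcal/mol at B3LYP-D3(BJ)/def2-TZVP; the shift is -14.5 kcal/mol; the two levels give the reaction energy opposite signs. Among the 98 steps counted for this class, the shift has a median of -14.5 kcal/mol, eight of ten from -15.4 kcal/mol to -12.7 kcal/mol; among those counted, this step lies inside that span. For a further step of this class, the class's rule gives that step's reaction energy at B3LYP-D3(BJ)/def2-TZVP as the one at B3LYP-D3(BJ)/def2-SVP less 14.5 kcal/mol, with a margin of 1.8 kcal/mol, that span's farthest reach from its median; it is the shift's spread that the margin measures: how near either level comes to the true value is another matter. On this step 1.7 kcal/mol less 14.5 kcal/mol gives -12.8 kcal/mol, which is the value computed at B3LYP-D3(BJ)/def2-TZVP to the tenth; taken over unchanged, the value at B3LYP-D3(BJ)/def2-SVP would lie 14.5 kcal/mol from the one at B3LYP-D3(BJ)/def2-TZVP.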